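Look at the groups on the reacting atoms in this reaction: `[BH3-:7][NH3+:4].CN(C)c1ccc([CH:6]=[O:5])cc1>>[BH2:7][NH2:4].CN(C)c1ccc([CH2:6][OH:5])cc1`. The step drawn here, read from left to right, is a transfer of two hydrogens from an amine borane to a carbonyl group. What sits on boron and nitrogen? The left-hand molecule is ammonia borane: B7 carries three hydrogens, H7 among them, and N4 carries three, H4 among them, and the drawing puts a formal negative charge on B7 and a formal positive charge on N4. And what sits at the carbonyl group? The second molecule is a benzaldehyde with a dimethylamino group para to the aldehyde group: C6 bears one hydrogen, the ring and a double bond to O5, and O5 has no other partner. Which bonds change? H4 passes from N4 to O5: H4-N4 breaks and H4-O5 forms. H7 passes from B7 to C6: B7-H7 breaks and H7-C6 forms. C6-O5 drops to a single bond, and the aldehyde becomes an alcohol. What remains of ammonia borane? Aminoborane, with two hydrogens on B7, two on N4 and no formal charge on either atom. The barriers told here are electronic energies, all at B3LYP-D3(BJ)/def2-SVP; a barrier is counted from the separated molecules; every structure stays as optimised in the gas phase; a solvent model changes the energy alone. For this step the calculation gives a barrier of 4.0 kcal/mol in the gas phase and of 9.8 kcal/mol in a conductor-like polarizable continuum model of toluene; the shift with the change of medium is +5.8 kcal/mol. Taking the 62 counted steps of the class together, the barrier shifts by a median of +5.3 kcal/mol, in eight of ten steps by +4.6 kcal/mol to +5.9 kcal/mol; this step is one of the counted; it lies within that span. As for a further step of this class, its barrier in the gas phase plus 5.3 kcal/mol stands for the one in the conductor-like model of toluene, plus or minus 0.7 kcal/mol, the span's greatest distance from the median; the margin speaks of the shift alone and leaves open whether the continuum model is right. Carried out on this step, the rule gives 4.0 kcal/mol plus 5.3 kcal/mol, that is 9.3 kcal/mol; the calculation in the conductor-like model of toluene gives 9.8 kcal/mol, so that 0.5 kcal/mol lies between the two, inside the margin; had nothing been added, 5.8 kcal/mol would lie between the two.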